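`[CH2:1]=[N+:9]=[N-:7].COC(=O)C[C:4]#[CH:8]>>COC(=O)C[C:4]1=[CH:8][N:7]=[N:9][CH2:1]1`

`CC[CH:1]=[N+:9]=[N-:7].COC(=O)C[C:4]#[CH:8]>>CC[C@@H:1]1[N:9]=[N:7][CH:8]=[C:4]1CC(=O)OC`

The pair shown is made of two reactions of a single class: each time, from left to right as drawn, a 1,3-dipolar cycloaddition of a diazo compound to an alkyne.

The hydrogen member and the ethyl member have the same alkyne on the left-hand side: a triple bond between C4 and C8, with a hydrogen on C8 and, on C4, a methylene group linked to a methyl ester. Beside it stands a diazo compound, the chain C1, N9, N7, with a formal positive charge on N9 and a formal negative charge on N7. The right-hand side of each reaction is one molecule, a five-membered ring of C1, C4, C8, N7 and N9, and both formal charges are gone. Two bonds stand there that the left-hand side does not have: C1-C4 forms and N7-C8 forms. C1-N9 drops to a single bond, and C4-C8, triple on the left-hand side, is a double bond on the right-hand side. No bond is lost outright. The one changed group sits on C1: that atom carries two hydrogens in the hydrogen member, whereas in the ethyl member an ethyl group replaces one of them. On both sides this group therefore stands directly on an atom whose bonds change: on the left-hand side at the carbon end of the diazo chain, on the right-hand side on the ring carbon between N9 and C4.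

Lower means more negative or less positive, and a lower member is named only where the two differ by more than 1.0 kcal/mol; a reaction energy is, for both members, the difference between the separate, relaxed molecules of the two sides, left-hand side subtracted from right-hand side; only the level changes; the reaction energies stay electronic and in the gas phase; the structures of reactants and products were optimised once, at B3LYP-D3(BJ)/def2-SVP, and both levels use them.

At M06-2X/def2-TZVP the reaction energy of the hydrogen member is -53.9 kcal/mol and that of the ethyl member -56.6 kcal/mol; the ethyl member's reaction energy is the lower of the two, by 2.7 kcal/mol.

The hydrogen member's reaction energy at ωB97M-V/def2-TZVP amounts to -58.3 kcal/mol, the ethyl member's to -61.4 kcal/mol, so that the ethyl member lies 3.1 kcal/mol lower.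

The difference, the ethyl member's reaction energy less the hydrogen member's, is itself a reaction energy: that of a formal exchange, the ethyl member's reaction run forwards and the hydrogen member's run backwards.

As the level changes, the hydrogen member's reaction energy shifts by -4.4 kcal/mol, the ethyl member's by -4.8 kcal/mol; that takes the difference from -2.7 kcal/mol to -3.1 kcal/mol: a change of 0.4 kcal/mol.

Within the class (566 counted pairs from 491 reactions), a reaction energy shifts by 5.2 kcal/mol in the median, a difference by 0.4 kcal/mol (sizes only); eight in ten differences change by 0.7 kcal/mol at most; of 446 pairs with a lower member at M06-2X/def2-TZVP, that member is still the lower at ωB97M-V/def2-TZVP in 436, the other one in none, and the call is too close in 10; the pairs counted for the class include this pair.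

In the case of one more pair from this class, no correction is applied: the difference at M06-2X/def2-TZVP is taken over at ωB97M-V/def2-TZVP, and eight times out of ten that misses by 0.7 kcal/mol or less; of the 446 ranked pairs the ranking survives in 436; a difference changes by 0.4 kcal/mol in the median, a reaction energy on its own shifts by 5.2 kcal/mol: at least twice as much; whether either level is right in itself, these counts do not say.

Held against that rule, this pair's difference changes by 0.4 kcal/mol, within the rule's 0.7 kcal/mol; the ethyl member stays the lower member, at M06-2X/def2-TZVP and at ωB97M-V/def2-TZVP.

How often such an estimate holds was counted on some computed cases of the class; for further cases it may hold less often.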